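In `c1ccc([N+:10](=[CH2:4])[CH-:8]/[CH:7]=[CH:1]\[CH3:3])cc1>>c1ccc([N:10]([CH3:4])/[CH:8]=[CH:7]\[CH:1]=[CH2:3])cc1`, H3-C4 is the bond to be made and H3-C3 the bond to be broken. As drawn, from left to right, this step is a [1,6] shift of hydrogen from a methyl group, cis to the dipole on the far carbon of the vinyl group, to the methylene end of a vinyl azomethine ylide, giving an N-methyl-1-aminodiene. The reactant is overall neutral and carries two formal charges: the positive one stands on N10 and the negative one on the adjacent carbon C8. N10 bears a phenyl ring and is double-bonded to C4, a methylene carbon with two hydrogens. C8 has one hydrogen and a single bond to C7, and C7 is double-bonded to C1. C1 carries C3, a methyl carbon whose three hydrogens include H3. The product has no formal charges. Its N10 has three single bonds, to the phenyl ring, to C8 and to C4, and C4 is now a methyl carbon whose three hydrogens include H3. N10-C4 drops to a single bond. C7-C8 rises to a double bond, with N10 and C1 cis across it as drawn. C1-C7 drops to a single bond. C3-C1 rises to a double bond, and C3 ends as a terminal methylene carbon with two hydrogens. The chain from C8 to C3 is a diene with N10 on its end carbon C8. The comparison is of electronic energies in the gas phase; one set of geometries, optimised at B3LYP-D3(BJ)/def2-SVP, serves both levels; each reaction energy is taken between the reactant and the product, each at its lowest located minimum. From B3LYP-D3(BJ)/def2-SVP to ωB97M-V/def2-TZVP this step's reaction energy goes from -25.1 kcal/mol to -29.1 kcal/mol; the shift is -4.0 kcal/mol. Within the class, over 127 counted steps, the shift has a median of -4.5 kcal/mol, eight of ten from -5.7 kcal/mol to -3.3 kcal/mol; among those counted, this step lies inside that span. For a further step in this class, its reaction energy at B3LYP-D3(BJ)/def2-SVP less 4.5 kcal/mol stands for the one at ωB97M-V/def2-TZVP, allowing 1.2 kcal/mol, as far as that span reaches from the median; what the margin covers is the shift's spread among the counted steps, not the error of either level. Applied to this step, the rule turns -25.1 kcal/mol into -29.6 kcal/mol (less 4.5 kcal/mol); the calculation at ωB97M-V/def2-TZVP has -29.1 kcal/mol, 0.5 kcal/mol away, inside the margin; without the median shift the two values lie 4.0 kcal/mol apart.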